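How do I read this step from its structures, and how high is its barrier?

Start with what sits at the reacting atoms in the reaction as drawn: `CC(=O)[C:1](C)=[N+:8]=[N-:7].COC[N:3]=[CH2:5]>>COC[N:3]1[N:7]=[N:8][C@:1](C)(C(C)=O)[CH2:5]1`. As drawn, from left to right, this step is a 1,3-dipolar cycloaddition of a diazo compound to an imine.

The diazo compound has its carbon, C1, bonded to two groups: a methyl group and an acetyl group, whose carbonyl carbon is joined directly to C1. C1 is double-bonded to N8, and N8 is double-bonded to the terminal nitrogen, N7. As drawn, N8 holds a formal positive charge and N7 a formal negative charge.

In the imine, the nitrogen N3 carries a methoxymethyl group: a methylene joined to N3, then the ether oxygen, then a methyl group. The carbon C5 is a methylene end with two hydrogens and no other group. N3 and C5 share a double bond.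

Now the changes. Two bonds form: C1-C5 joins the diazo carbon to the imine carbon, and N7-N3 joins the terminal nitrogen to the imine nitrogen. C1-N8 drops to a single bond, and C5-N3 drops to a single bond. N8-N7 is drawn as a double bond on both sides of the arrow.

The product holds a new five-membered ring and carries no formal charges. C1 is now a ring carbon bearing the methyl and acetyl groups, a stereocentre drawn in one configuration. C5 is a ring methylene, N3 bears the methoxymethyl group, and N7 and N8 form the nitrogen-nitrogen double bond of the ring.

Both barriers count from the separated molecules, at B3LYP-D3(BJ)/def2-SVP in the gas phase, with geometries and harmonic frequencies of that level; in this class two molecules meet at the saddle point. Vibrations keep half a quantum each even at absolute zero: the zero-point energy; its change on the way to the saddle point goes into the barrier. This reaction's barrier: 13.9 kcal/mol in electronic energy, 15.4 kcal/mol with zero-point energy; the correction is +1.5 kcal/mol. In the 54 reactions counted for this class the median correction is +1.7 kcal/mol, four in five from +1.2 kcal/mol to +2.1 kcal/mol. What to try on a further reaction of the class: add 1.7 kcal/mol, allow a margin of 0.5 kcal/mol; at least four cases in five stayed inside that. For this reaction the sum is 15.6 kcal/mol, the computed barrier 15.4 kcal/mol: a gap of 0.2 kcal/mol, inside the margin.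

How often such an estimate holds was counted on some computed cases of the class; for further cases it may hold less often.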